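`c1ccc(-[c:3]2ccc[c:5]([O:2][CH2:9][CH:4]=[CH2:10])[cH:6]2)cc1`

The bonds to make and break here are C6-C10 and O2-C9, and we write the whole step on the board with its labels: `c1ccc(-[c:3]2ccc[c:5]([O:2][CH2:9][CH:4]=[CH2:10])[cH:6]2)cc1>>C1=C[C:5](=[O:2])[C@@H:6]([CH2:10][CH:4]=[CH2:9])[C:3](c2ccccc2)=C1`. C6-C10 forms and O2-C9 breaks. As drawn, from left to right, this step is a Claisen-type [3,3]-sigmatropic rearrangement of an allyl vinyl or allyl aryl ether, sulfide or amine.

Let us walk through the drawing. In the reactant, O2 sits on the ring carbon C5 and carries the allyl chain: C9 is the methylene on oxygen, C4 the middle carbon, and C10 the terminal carbon of the double bond. C6 is the ring carbon with a hydrogen, between C5 and C3, and C3 bears the phenyl group. In the product, C6 keeps its hydrogen and carries the allyl chain through C10. C5-O2 rises to a double bond. C9-C4 rises to a double bond, and C4-C10 drops to a single bond. The six-membered carbon ring is still there; C6-C5 drops to a single bond, and so does C3-C6.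

We locate the saddle point and the minima on both sides by optimising at B3LYP-D3(BJ)/def2-SVP, and each other level we look at is a single point on those structures. At the saddle point, six of the seven labelled atoms form a ring, and its shape is a boat.

Two questions stand on the board. How high is the barrier at the level of the geometry? And how far from that number do the other levels land?

The setting, unless another is named: electronic energy, B3LYP-D3(BJ)/def2-SVP, the gas phase, with a barrier measured from the reactant at its lowest located minimum. The calculation gives a barrier of 37.3 kcal/mol at B3LYP-D3(BJ)/def2-SVP in the gas phase, in electronic energy, above the reactant at its lowest located minimum. For the step as a whole we write down a reaction energy of 9.1 kcal/mol at B3LYP-D3(BJ)/def2-SVP in the gas phase, in electronic energy, between the reactant and the product, each at its lowest located minimum.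

Now we keep the structures as they are and open a new column on the board. The climb to the saddle point comes out as a barrier of 39.3 kcal/mol at PBE0-D3(BJ)/def2-TZVP//B3LYP-D3(BJ)/def2-SVP in the gas phase, in electronic energy, above the reactant at its lowest located minimum. For the whole step we note a reaction energy of 8.7 kcal/mol at PBE0-D3(BJ)/def2-TZVP//B3LYP-D3(BJ)/def2-SVP in the gas phase, in electronic energy, between the reactant and the product, each at its lowest located minimum. In electronic energy in the gas phase, the change from B3LYP-D3(BJ)/def2-SVP to PBE0-D3(BJ)/def2-TZVP//B3LYP-D3(BJ)/def2-SVP raises the barrier, counted from the reactant at its lowest located minimum, by 2.0 kcal/mol.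

The next column on the board keeps those structures too. Here the climb comes out as a barrier of 45.8 kcal/mol at ωB97X-D/def2-SVP//B3LYP-D3(BJ)/def2-SVP in the gas phase, in electronic energy, above the reactant at its lowest located minimum. For the whole step we note a reaction energy of 8.2 kcal/mol at ωB97X-D/def2-SVP//B3LYP-D3(BJ)/def2-SVP in the gas phase, in electronic energy, between the reactant and the product, each at its lowest located minimum. In electronic energy in the gas phase, the change from B3LYP-D3(BJ)/def2-SVP to ωB97X-D/def2-SVP//B3LYP-D3(BJ)/def2-SVP raises the barrier, counted from the reactant at its lowest located minimum, by 8.5 kcal/mol.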